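`C[CH:1]=[C:5](O)O.C/[CH:9]=[N:3]/O`

Start with the ring of four atoms that the reacting atoms form at the saddle point: C1, C5, N3 and C9, in the reaction `C[CH:1]=[C:5](O)O.C/[CH:9]=[N:3]/O>>C[CH:1]1[C:5](O)(O)[N:3](O)[CH:9]1C`. What can you read off the drawing? In the first molecule, C1 and C5 share a double bond; C5 carries two hydroxy groups and C1 carries a methyl group. In the second molecule, C9 and N3 share a double bond; C9 carries a methyl group and N3 carries a hydroxy group.

What has to change? Two bonds form, C9-C1 and N3-C5. C5-C1 drops to a single bond, and C9-N3 drops to a single bond too. What stays? Every methyl and hydroxy group keeps its place. In the drawn product, C1, C5, N3 and C9 are joined in a ring of four atoms, and C5 still holds both hydroxy groups.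

Now, where were the structures found? The saddle point and the minima on both sides were optimised at B3LYP-D3(BJ)/def2-SVP in the gas phase. Every other level you meet in this case is a single point on those geometries, with no new optimisation. That leaves you two questions. How high is the barrier to this step? And what number does each level give for it?

Here is the convention for today: what follows is electronic energy at B3LYP-D3(BJ)/def2-SVP in the gas phase wherever nothing else is named, with each barrier counted from the separated molecules. For the height of the step, the calculation gives a barrier in electronic energy above the separated molecules at B3LYP-D3(BJ)/def2-SVP in the gas phase that comes to 48.6 kcal/mol.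

Now take the other levels, one functional after another, on those same optimised structures. The opening single point yields a barrier in electronic energy above the separated molecules at B3LYP/def2-SVP//B3LYP-D3(BJ)/def2-SVP in the gas phase that comes to 56.2 kcal/mol. The next single point brings a barrier in electronic energy above the separated molecules at M06-2X/def2-TZVP//B3LYP-D3(BJ)/def2-SVP in the gas phase that comes to 50.7 kcal/mol. The closing single point gives a barrier in electronic energy above the separated molecules at ωB97M-V/def2-TZVP//B3LYP-D3(BJ)/def2-SVP in the gas phase that comes to 48.8 kcal/mol.

How far does each of these stand from the number at the geometry's own level? Go through them in the same order. In electronic energy in the gas phase, the change from B3LYP-D3(BJ)/def2-SVP to B3LYP/def2-SVP//B3LYP-D3(BJ)/def2-SVP raises the barrier, counted from the separated molecules, by 7.5 kcal/mol. Next in line, in electronic energy in the gas phase, the change from B3LYP-D3(BJ)/def2-SVP to M06-2X/def2-TZVP//B3LYP-D3(BJ)/def2-SVP raises the barrier, counted from the separated molecules, by 2.1 kcal/mol. And for the closing one, in electronic energy in the gas phase, the change from B3LYP-D3(BJ)/def2-SVP to ωB97M-V/def2-TZVP//B3LYP-D3(BJ)/def2-SVP moves the barrier, counted from the separated molecules, by 0.2 kcal/mol, which counts as about the same.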